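`C[N:8]([CH2:9][CH:6]=[CH2:2])[C:4](c1ccccn1)=[CH2:5]`

The only change between the two structures is the group on C4: a 2-pyridyl ring in `[CH2:2]=[CH:6][CH2:9][N:8](C)[C:4](=[CH2:5])c1ccccn1`, a (methoxycarbonyl)methyl group in `[CH2:2]=[CH:6][CH2:9][N:8](C)[C:4](=[CH2:5])CC(=O)OC`. Everything else is shared: a methyl group on N8, a chain of C9, C6 and C2 on N8 ending in a double bond, and the methylene end C5 double-bonded to C4.

Both molecules undergo the same rearrangement, drawn here for the 2-pyridyl member: `C[N:8]([CH2:9][CH:6]=[CH2:2])[C:4](c1ccccn1)=[CH2:5]>>C/[N:8]=[C:4](/c1ccccn1)[CH2:5][CH2:2][CH:6]=[CH2:9]`. C5-C2 forms and N8-C9 breaks. C4-N8 rises to a double bond and C5-C4 drops to a single bond. C9-C6 rises to a double bond and C6-C2 drops to a single bond. The six atoms C5, C4, N8, C9, C6 and C2 make up the ring of the transition state, a boat in both members.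

The group therefore sits directly on a reacting atom. C4 keeps its three neighbours, but both of its ring bonds change order. The bond that forms and the bond that breaks each lie one atom away from C4, at C5 and at N8.

What does this one change do to the barrier? What does it do at the transition state, and where does the step end?

For the energies, energies are given in electronic energy at ωB97M-V/def2-TZVP//B3LYP-D3(BJ)/def2-SVP in the gas phase, unless something else is named, and a barrier is counted from the minimum at the reactant end of the path. In the calculation, going from the 2-pyridyl member to the (methoxycarbonyl)methyl member raises the barrier in electronic energy above the minimum at the reactant end of the path at ωB97M-V/def2-TZVP//B3LYP-D3(BJ)/def2-SVP in the gas phase by 5.0 kcal/mol, from 42.0 kcal/mol to 47.0 kcal/mol.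

Now the two transition states, bond by bond. For these, by bond order is meant the Wiberg bond order in the IAO basis, by charge the IAO charge, at B3LYP-D3(BJ)/def2-SVP. Of the new bond at C5 and the old bond at N8, which has come further with the pyridine ring on C4? In the optimised structure, N8-C9 is further along than C5-C2 at the transition state of the 2-pyridyl member. And with the ester side chain on C4? At the transition state of the (methoxycarbonyl)methyl member, C5-C2 is less advanced than N8-C9.

What about the actual lengths of those two bonds, and the charges at the atoms around them? The two members are about the same in the C5-C2 distance, the N8-C9 distance, the charge on N8, the charge on C9 and the charge on C2, all at the transition state. The charge on C5 can be read for each member too. The calculation places a charge of -0.30 e on C5 at the transition state of the 2-pyridyl member and a charge of -0.32 e on C5 at the transition state of the (methoxycarbonyl)methyl member.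

Where along the path do the two saddle points stand? The transition state is central in both members.

And where does the step end? Computed from the two end structures, the reaction energy in electronic energy between the minima at the two ends of the path at ωB97M-V/def2-TZVP//B3LYP-D3(BJ)/def2-SVP in the gas phase for the 2-pyridyl member, -10.9 kcal/mol, is lower than that for the (methoxycarbonyl)methyl member, -7.7 kcal/mol.

The method that produced the geometries can be read as well. It shows a barrier for the 2-pyridyl member of 36.2 kcal/mol in electronic energy above the minimum at the reactant end of the path at B3LYP-D3(BJ)/def2-SVP in the gas phase. Beside that stands a barrier for the (methoxycarbonyl)methyl member of 41.7 kcal/mol in electronic energy above the minimum at the reactant end of the path at B3LYP-D3(BJ)/def2-SVP in the gas phase.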